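The forecaster could see the drawn structures, the list of bonds that change, and the kind of calculation that was asked for; no computed number was at hand. The reactant `C[CH:1]([O:3]C[C:4](N)=[CH2:8])[CH3:6]` is an ether in which O3 joins the isopropyl carbon C1 to a methylene group. That methylene group is bonded to C4, which bears the amino group and the double bond to C8. The products are `C[CH:1]=[CH2:6]` and `N[C:4]1([CH3:8])C[O:3]1`. Set side by side, the pictures show what must change. C6-H6 breaks and C8-H6 forms, which puts H6 on the former alkene terminus. C1-O3 breaks and C4-O3 forms, which gives the three-membered ring of the second product. C1-C6 rises to a double bond, and C4-C8 drops to a single bond. At the transition state the reacting atoms form a ring of six atoms.

The forecaster reasoned that closing a three-membered ring while an ether bond and a carbon-hydrogen bond are cleaved would be demanding. It reasoned that related eliminations from ethers are costly in themselves, and that the small ring would add to the cost. The amino group was thought to help somewhat, by making C8 a good acceptor for H6 and by stabilising cationic character on C4. The forecaster judged the product side to be higher in energy than the reactant, so the transition state should be late. The forecaster expected C1-O3 to be strongly stretched, with cationic character on C1. For C4-O3 the forecaster argued that the two atoms are separated by one carbon in the reactant and therefore not distant. It thought that ring closure might be somewhat delayed if the hydrogen transfer created iminium character at C4, so the distance should fall between the reactant and product values.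

The energies are electronic energies at B3LYP-D3/TZVP in the gas phase, each side as the set optimised it, each molecule on its own: the energies and the saddle point come from the RGD1 data set, which assigned the saddle point to this reaction with a trained classifier and reports no path followed from it at a DFT level. Ours are the bond orders (Wiberg, IAO basis) and the IAO charges, at B3LYP-D3(BJ)/def2-SVP on the set's geometries.

The geometry of the saddle point comes first, and the ether bond is the place to begin. The optimised structure has C1-O3 at 2.11 Å at the transition state, with a bond order of 0.35 for C1-O3. On this distance, the forecast of 2.10 Å for C1-O3 came out 0.01 Å too short, which counts as a hit. The other bond to oxygen is the one that closes the small ring. Here the calculation finds C4-O3 at 2.27 Å, with a bond order of 0.16 for C4-O3. The forecast of 1.75 Å for C4-O3 came out 0.52 Å too short. The hydrogen sits between its two carbons, with C6-H6 at 1.46 Å and C8-H6 at 1.35 Å. The two carbon-carbon bonds of the ring show a bond order of 1.42 for C1-C6 and a bond order of 1.32 for C4-C8.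

How far has each bond come? Among the breaking bonds, C1-O3 has made 63% of its change in bond order, and C6-H6 has made 60% of its change in bond order. Among the forming bonds, C8-H6 has made 51% of its change in bond order, and C4-O3 has made 16% of its change in bond order. At the transition state, C1-O3 is further along than C4-O3. Over the whole set, the four forming and breaking bonds have made 47% of their change in bond order on average at the transition state, and the spread among them is expressed by a synchronicity of 0.78 at the transition state. As to the position of the saddle point, the blind forecast that the transition state would be late does not hold: this is a central transition state.

The energies follow. The computed balance between the two sides is a 27.9 kcal/mol reaction energy. For the back reaction there is a reverse barrier above the separate products that comes to 40.1 kcal/mol. In the forward direction the calculation gives a barrier of 68.1 kcal/mol above the reactant. For this height, the blind forecast of 68.0 kcal/mol for the barrier came out 0.1 kcal/mol too low, which counts as a hit.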